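`C[N:1]=[N+:5]=[N-:4].Fc1cccc([C:3]#[CH:7])c1`

We begin with what sits on the reacting atoms: a methyl group on N1 at one end of the azide, N5 in the middle, N4 bare at the other end, and on the alkyne a hydrogen on C7 and a meta-fluorophenyl ring on C3. Here is the whole step on the board: `C[N:1]=[N+:5]=[N-:4].Fc1cccc([C:3]#[CH:7])c1>>C[n:1]1[n:5][n:4][c:3](-c2cccc(F)c2)[cH:7]1`.

The step drawn here, read from left to right, is a 1,3-dipolar cycloaddition of an azide to an alkyne.

The new bonds are N1-C7 and N4-C3, and they close a ring of five atoms. The forecaster reasoned that nothing in either partner activated the alkyne strongly. The forecaster expected a barrier set mostly by the cost of bending the linear azide and alkyne into the ring of the transition state. The forecaster thought the aryl group would stabilise a developing partial charge at C3. The forecaster reasoned that two pi bonds were being traded for two new sigma bonds. The forecaster expected a strongly exothermic step.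

Now we ask how high the saddle point stands. We fix our terms: the level is ωB97M-V/def2-TZVP//B3LYP-D3(BJ)/def2-SVP in the gas phase, the energies are given in electronic energy and a barrier is counted from the separated molecules, unless something else is named. The calculation finds a 20.2 kcal/mol barrier in electronic energy above the separated molecules at ωB97M-V/def2-TZVP//B3LYP-D3(BJ)/def2-SVP in the gas phase. The blind forecast of 20.0 kcal/mol for the barrier in electronic energy above the separated molecules at ωB97M-V/def2-TZVP//B3LYP-D3(BJ)/def2-SVP in the gas phase was 0.2 kcal/mol too low, which counts as a hit.

Let us keep that saddle point and change the kind of energy. With zero-point energy we have a 20.9 kcal/mol barrier in electronic energy with zero-point energy above the separated molecules at ωB97M-V/def2-TZVP//B3LYP-D3(BJ)/def2-SVP in the gas phase. Enthalpy brings us to a 20.5 kcal/mol barrier in enthalpy above the separated molecules at ωB97M-V/def2-TZVP//B3LYP-D3(BJ)/def2-SVP in the gas phase. Free energy is the next stop, where we write down a 32.6 kcal/mol barrier in free energy (harmonic, 1 atm) above the separated molecules at ωB97M-V/def2-TZVP//B3LYP-D3(BJ)/def2-SVP in the gas phase.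

The treatment of low modes after Grimme places the entropy of each vibration between that of a harmonic oscillator and that of a free rotor, the softer the vibration the closer to the rotor, while zero-point energy and enthalpy stay harmonic. With that treatment we arrive at a 33.6 kcal/mol barrier in free energy (low modes after Grimme, 1 atm) above the separated molecules at ωB97M-V/def2-TZVP//B3LYP-D3(BJ)/def2-SVP in the gas phase. The standard state comes next on the board, with a 31.7 kcal/mol barrier in free energy (low modes after Grimme, 1 M) above the separated molecules at ωB97M-V/def2-TZVP//B3LYP-D3(BJ)/def2-SVP in the gas phase, beside a 30.7 kcal/mol barrier in free energy (harmonic, 1 M) above the separated molecules at ωB97M-V/def2-TZVP//B3LYP-D3(BJ)/def2-SVP in the gas phase.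

Now we hold the geometries still and change the method. With the saddle point and the minima on both sides kept as optimised at B3LYP-D3(BJ)/def2-SVP, the barrier in electronic energy above the separated molecules in the gas phase comes to 14.8 kcal/mol at B3LYP-D3(BJ)/def2-SVP, 14.1 kcal/mol at B3LYP-D3(BJ)/6-31G(d), 20.0 kcal/mol at M06-2X/6-311+G(d,p) and 20.2 kcal/mol at ωB97M-V/def2-TZVP. Taking the shifts one at a time, going from B3LYP-D3(BJ)/def2-SVP to B3LYP-D3(BJ)/6-31G(d)//B3LYP-D3(BJ)/def2-SVP, in electronic energy in the gas phase, moves the barrier, counted from the separated molecules, by 0.7 kcal/mol: the two values count as about the same. The other one we note as well: going from B3LYP-D3(BJ)/def2-SVP to M06-2X/6-311+G(d,p)//B3LYP-D3(BJ)/def2-SVP, in electronic energy in the gas phase, raises the barrier, counted from the separated molecules, by 5.2 kcal/mol.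

Solvent goes on the board now, acetonitrile to begin with. At B3LYP-D3(BJ)/def2-SVP, in electronic energy, a conductor-like polarizable continuum model of acetonitrile in place of the gas phase raises the barrier, counted from the separated molecules, by 1.5 kcal/mol. The second model of that solvent is our next line: at B3LYP-D3(BJ)/def2-SVP, in electronic energy, the SMD (solvation model based on density) continuum model of acetonitrile in place of the gas phase moves the barrier, counted from the separated molecules, by 0.2 kcal/mol: the two values count as about the same. Toluene gets the same two models. At B3LYP-D3(BJ)/def2-SVP, in electronic energy, a conductor-like polarizable continuum model of toluene in place of the gas phase moves the barrier, counted from the separated molecules, by 0.9 kcal/mol: the two values count as about the same. We finish the column with this entry: at B3LYP-D3(BJ)/def2-SVP, in electronic energy, the SMD (solvation model based on density) continuum model of toluene in place of the gas phase moves the barrier, counted from the separated molecules, by 0.4 kcal/mol: the two values count as about the same.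

So where does the step lead?

We note a reaction energy that comes to -71.3 kcal/mol in electronic energy between the minima at the two ends of the path at B3LYP-D3(BJ)/def2-SVP in the gas phase.

We then have a reaction energy that comes to -72.8 kcal/mol in electronic energy between the minima at the two ends of the path at ωB97M-V/def2-TZVP//B3LYP-D3(BJ)/def2-SVP in the gas phase.

We also have a reaction energy that comes to -76.4 kcal/mol in electronic energy between the separate, relaxed molecules of the two sides at ωB97M-V/def2-TZVP//B3LYP-D3(BJ)/def2-SVP in the gas phase.

The blind forecast of -66.0 kcal/mol for the reaction energy in electronic energy between the separate, relaxed molecules of the two sides at ωB97M-V/def2-TZVP//B3LYP-D3(BJ)/def2-SVP in the gas phase was 10.4 kcal/mol too high.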